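The forecaster's first thought on seeing `C[C:1](C)=[C:7](C)[NH2:4]` and `[CH2:8]=[N:9]N` was that the two partners should suit each other. The forecaster reasoned that the amino nitrogen N4 would push electron density onto C1, and that this should help C1 bond to the methylene carbon C8. It reasoned that the terminal amino group next to N9 would make N9 basic enough to accept H4. Against that, the forecaster thought that building a carbon with four carbon neighbours at C1 would cost something. It thought the double bond C8-N9 would be a poor partner for this kind of addition, and that giving up the bond N4-H4 should add to the cost. The forecaster concluded that the barrier would sit below that of an all-hydrocarbon analogue but would not be trivial.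

On the hydrogen, the forecaster expected N4-H4 to be only a little stretched at the saddle point, and it expected H4-N9 to be long there. The forecaster argued that the attack of C1 on C8 should be the driving part and that H4 would respond to negative charge on N9. It also judged that the reaction should release a moderate amount of energy, so it guessed a central transition state.

For my own bookkeeping, the labelled reaction is `C[C:7](=[C:1](C)C)[NH2:4].N[N:9]=[CH2:8]>>[H]/[N:4]=[C:7](\C)[C:1](C)(C)[CH2:8][NH:9]N`. Reading the drawn structures: C1-C8 forms, H4-N9 forms, N4-H4 breaks. C7-C1 drops to a single bond, C7-N4 rises to a double bond, and C8-N9 drops to a single bond. At the saddle point the reacting atoms C1, C7, N4, H4, N9 and C8 make a ring of six atoms. The product is one molecule, `[H]/N=C(\C)C(C)(C)CNN`.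

The saddle point and the energies are the RGD1 data set's: electronic energies at B3LYP-D3/TZVP in the gas phase, each side as the set optimised it, each molecule on its own. The set assigned the saddle point to this reaction with a trained classifier and reports no path followed from it at a DFT level. Bond orders (Wiberg, IAO basis) and IAO charges are ours, at B3LYP-D3(BJ)/def2-SVP on the set's geometries.

Geometry of the hydrogen transfer comes before anything else. The optimised saddle point has an N4-H4 distance of 1.15 Å at the transition state. On that bond, the forecast of 1.20 Å for N4-H4 was 0.05 Å too long, which counts as a hit. On the other side of H4 the structure shows an H4-N9 distance of 1.48 Å. The forecast of 1.40 Å for H4-N9 was 0.08 Å too short, which counts as a hit. The carbon-carbon contact, which had no number attached to it beforehand, comes out as a C1-C8 distance of 1.90 Å.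

Next question for the notes: how far has each bond changed at the saddle point? In bond-order terms, C1-C8 stands at 61% of its change in bond order, while H4-N9 stands at 35% of its change in bond order and N4-H4 stands at 36% of its change in bond order. The bond orders themselves give C1-C8 with a bond order of 0.57, H4-N9 with a bond order of 0.29 and N4-H4 with a bond order of 0.61. The three bonds that only change order show C7-C1 with a bond order of 1.23, C7-N4 with a bond order of 1.44 and C8-N9 with a bond order of 1.36. On average the three forming and breaking bonds stand at 44% of their change in bond order. Where the saddle point stands between the two sides: the blind forecast that the transition state would be central holds: the saddle point is central.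

Now the energies. The calculation finds a reaction energy of -13.5 kcal/mol. For the back reaction there is a reverse barrier of 35.8 kcal/mol above the product. In the forward direction the computed climb is a 22.3 kcal/mol barrier above the separate reactants. As for the height, the blind forecast of 27.0 kcal/mol for the barrier was 4.7 kcal/mol too high.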